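Which bonds change in the step `CC[N-:8]/[N+:6](C)=[N:7]/C.Br[C:3]#[CH:2]>>CC[N:8]1[N:6](C)[N:7](C)[CH:2]=[C:3]1Br`, and what barrier does it carry?

On the chain of three nitrogens, `CC[N-:8]/[N+:6](C)=[N:7]/C`, an ethyl group sits on N8, a methyl group on the central N6 and a methyl group on N7; on the alkyne `[CH:2]#[C:3]Br`, a bromine atom sits on C3 and a hydrogen atom on C2. The step drawn here, read from left to right, is a 1,3-dipolar cycloaddition of an azimine to an alkyne. N8 bears the formal negative charge and N6 the formal positive charge, with a double bond between N6 and N7 and a single bond between N6 and N8. Two bonds form: N7-C2 joins the methyl-bearing end of the chain to the hydrogen-bearing alkyne carbon, and N8-C3 joins the ethyl-bearing end to the bromine-bearing carbon. N7-N6 drops to a single bond. C2-C3, a triple bond in the alkyne, is a double bond in the product `CC[N:8]1[C:3](Br)=[CH:2][N:7](C)[N:6]1C`. That product contains a five-membered ring of three nitrogens and two carbons. Neither N8 nor N6 bears a formal charge in it.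

Barriers are told in electronic energy, at B3LYP-D3(BJ)/def2-SVP; a barrier is counted from the separated molecules; every structure stays as optimised in the gas phase; a solvent model changes the energy alone. The barrier of this step is 12.2 kcal/mol in the gas phase, 14.5 kcal/mol in a conductor-like polarizable continuum model of acetonitrile: the change of medium shifts the barrier by +2.3 kcal/mol. Taking the 406 counted steps of the class together, a median shift of +3.6 kcal/mol is found, and a span of +1.4 kcal/mol to +5.9 kcal/mol for eight of ten; this step belongs to those counted and lies within that span. For a further step that belongs to this class, to get the barrier in the conductor-like model of acetonitrile, add 3.6 kcal/mol to the one in the gas phase, plus or minus 2.3 kcal/mol, the farthest that the span runs from its median; the margin is on the shift alone, not on how true the continuum model is; the margin of this class is larger than half of its median shift (2.3 kcal/mol against 3.6 kcal/mol): in eight of ten counted steps the barrier shifts the same way, by +1.4 kcal/mol at one end and +5.9 kcal/mol at the other. With this step's own numbers the rule reads 12.2 kcal/mol plus 3.6 kcal/mol, or 15.8 kcal/mol; the calculation in the conductor-like model of acetonitrile gives 14.5 kcal/mol, and that leaves 1.3 kcal/mol, inside the margin; without the 3.6 kcal/mol of the rule the gap is 2.3 kcal/mol.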